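How does a hydroxyl group get from one carbon to another, three atoms off, while a hydrogen goes over to the neighbouring carbon in the same step?

What do the structures show? The reactant is `[H]/N=C(/C[CH:8]=[CH2:3])[C:2](N)([OH:5])[OH:4]`. C2 bears an amino group and two hydroxyl groups, one through O5 and one through O4, which holds H4. A methylene group links the imine carbon next to C2 with the vinyl group made of C8 and C3. The product is `[H]/N=C(/C[CH:8]([OH:5])[CH3:3])[C:2](N)=[O:4]`: O5 now sits on C8, C3 has become a methyl group, and C2 is the carbon of an amide.

Which bonds have to change? C3-H4 forms and C8-O5 forms. O4-H4 breaks and C2-O5 breaks. C2-O4 rises to a double bond, and C8-C3 drops to a single bond. The six atoms C2, O4, H4, C3, C8 and O5 make up a ring at the transition state.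

What is open? How long are the four forming and breaking bonds at the saddle point? Has the hydrogen transfer or the oxygen transfer come further there? How high is the barrier for such a double shift?

What are the distances? The calculation gives C3-H4 at 1.26 Å and C8-O5 at 2.01 Å and O4-H4 at 1.41 Å and C2-O5 at 1.59 Å at the transition state.

How far has each bond come? A word on the measure: bond orders are Wiberg bond orders in the IAO basis and charges are IAO charges, at B3LYP-D3(BJ)/def2-SVP on the data set's geometries. For the hydrogen, C3-H4 stands at 59% of its change in bond order at the transition state, and O4-H4 stands at 66% of its change in bond order. For the oxygen, C8-O5 stands at 38% of its change in bond order, and C2-O5 stands at 31% of its change in bond order.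

How do the two transfers compare? Among the new bonds, at the transition state, C8-O5 is less advanced than C3-H4. Among the old ones, at the transition state, O4-H4 is further along than C2-O5. As one figure for how evenly the changes are spread, the calculation gives a synchronicity of 0.81 at the transition state.

Where does the saddle point stand between the two sides? By the calculation, on average the four forming and breaking bonds stand at 48% of their change in bond order at the transition state, and the transition state is central.

How is charge spread over the vinyl carbons that take up the two groups? The calculation puts -0.46 e on C3 at the transition state and 0.10 e on C8.

Now the energies, and their convention: barriers are counted from the reactant as the data set optimised it on its own; unless something else is named they are given in electronic energy, in the gas phase, at B3LYP-D3/TZVP. The energies are the RGD1 data set's own, at B3LYP-D3/TZVP; the set assigned the saddle point to this reaction with a trained classifier and reports no path followed from it at a DFT level; bond orders and charges are ours, at B3LYP-D3(BJ)/def2-SVP on the data set's geometries.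

How high is the barrier? The calculation gives a barrier of 54.9 kcal/mol in electronic energy at B3LYP-D3/TZVP in the gas phase (above the reactant as the data set optimised it on its own).

How do the two sides compare? The calculation gives a reaction energy of -25.7 kcal/mol in electronic energy at B3LYP-D3/TZVP in the gas phase (between the molecules of the two sides, each as the data set optimised it on its own).

And the way back? For it the calculation gives an 80.5 kcal/mol reverse barrier in electronic energy at B3LYP-D3/TZVP in the gas phase (above the product as the data set optimised it on its own).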